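`Clc1ccc([N:7]=[N+:6]=[N-:3])cc1.NC(=O)[CH:9]=[CH2:4]>>NC(=O)[C@H:9]1[N:3]=[N:6][N:7](c2ccc(Cl)cc2)[CH2:4]1`

`C[N:7]=[N+:6]=[N-:3].NC(=O)[CH:9]=[CH2:4]>>C[N:7]1[N:6]=[N:3][C@H:9](C(N)=O)[CH2:4]1`

The two reactions shown share their class: either one, taken from left to right as drawn, is a 1,3-dipolar cycloaddition of an azide to an alkene.

The 4-chlorophenyl member and the methyl member differ in one thing, the group on N7: a benzene ring carrying chlorine in the one, a single carbon with three hydrogens in the other. On the left-hand side of each reaction stand two separate molecules, an organic azide and the alkene. The azide has a chain of three nitrogens, N7, N6 and N3, with a plus charge on N6 and a minus charge on N3. The alkene has an amide group on C9, and C4 is its methylene end. On the right-hand side of each reaction stands one molecule, a five-membered ring of N7, N6, N3, C9 and C4, with no formal charges. In both reactions, two bonds are new on the right-hand side: N7-C4 and N3-C9. No bond between labelled atoms is gone altogether. C4-C9 drops to a single bond, and N7-N6 drops to a single bond. The changed group sits directly on N7, one of the atoms whose bonds change, on both sides: on the left on the end nitrogen of the azide, on the right on the ring nitrogen bonded to C4. In the 4-chlorophenyl member a ring carbon is bonded to N7, and the chlorine stands on the ring carbon opposite it. In the methyl member the group's one carbon is bonded to N7.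

At neither level is a structure relaxed again: reactants and products stand as optimised at B3LYP-D3(BJ)/def2-SVP; which member has the lower, that is the more negative, reaction energy is said only for differences above 1.0 kcal/mol; the reaction energies compared are electronic ones, for the gas phase; a reaction energy is, for both members, the difference between the separate, relaxed molecules of the two sides, left-hand side subtracted from right-hand side.

At B3LYP/def2-SVP, -25.2 kcal/mol is computed as the reaction energy of the 4-chlorophenyl member, -26.3 kcal/mol as that of the methyl member; the methyl member's reaction energy is the lower of the two, by 1.1 kcal/mol.

The 4-chlorophenyl member's reaction energy at B3LYP-D3(BJ)/def2-SVP amounts to -31.5 kcal/mol, the methyl member's to -31.9 kcal/mol, 0.4 kcal/mol from each other: no lower member is named.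

Subtracting the 4-chlorophenyl member's reaction energy from the methyl member's gives the energy of a formal exchange: the methyl member's reaction forwards, the 4-chlorophenyl member's backwards.

The 4-chlorophenyl member's reaction energy shifts by -6.3 kcal/mol between B3LYP/def2-SVP and B3LYP-D3(BJ)/def2-SVP; the methyl member's shifts by -5.6 kcal/mol; with its sign, the difference is -1.1 kcal/mol before and -0.4 kcal/mol after the change, 0.7 kcal/mol apart.

In this class, where 490 pairs of 505 reactions are counted, a reaction energy shifts by 7.2 kcal/mol in the median, a difference by 0.7 kcal/mol (sizes only); eight in ten differences change by 1.2 kcal/mol at most; of 353 pairs with a lower member at B3LYP/def2-SVP, that member is still the lower at B3LYP-D3(BJ)/def2-SVP in 310, the other one in none, and the call is too close in 43; this pair was itself counted.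

In the case of one more pair from this class, no correction is applied: the difference at B3LYP/def2-SVP is taken over at B3LYP-D3(BJ)/def2-SVP, and eight times out of ten that misses by 1.2 kcal/mol or less; in 310 of the 353 ranked pairs the lower member stays the same; one reaction energy alone shifts by 7.2 kcal/mol in the median, at least double the 0.7 kcal/mol of a difference; agreement between the two settings is counted; the accuracy of either level is a separate matter.

This pair: a change of 0.7 kcal/mol in the difference, within the 1.2 kcal/mol that covers eight pairs in ten; and a ranking is possible at B3LYP/def2-SVP (the methyl member lower) but not at B3LYP-D3(BJ)/def2-SVP.

How often such an estimate holds was counted on some computed cases of the class; for further cases it may hold less often.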